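At what point of its path does the saddle point of the step `C[C@@H]1[C@@H](C(=O)N(C)C)[C@H:9]2[N:7]=[N:8][C@@H:6]1[CH:1]=[N:2]2>>C[C@@H]1[C@@H](C(=O)N(C)C)[CH:9]=[N:2][CH:1]=[CH:6]1.[N:8]#[N:7]` lie, and where does that point stand among the steps of its class?

No bond between atoms that were apart has to be made here, and the two bonds that have to break are C6-N8 and N7-C9. The reactant is `C[C@@H]1[C@@H](C(=O)N(C)C)[C@@H]2N=C[C@H]1N=N2`, and the products are `C[C@H]1C=CN=C[C@@H]1C(=O)N(C)C` and dinitrogen, `N#N`. The step drawn here, read from left to right, is a retro-Diels-Alder loss of dinitrogen from the bicyclic adduct of an azine and an alkene.

In the reactant, C9 and C6 are the bridgeheads of the bicycle. Three bridges of two atoms each join them: N7 and N8 in one, N2 and C1 in the second, and two saturated ring carbons in the third. Any two of these bridges make up a six-membered ring. N7 and N8 carry no substituent and are drawn with a double bond between them, and each is tied to one bridgehead: N8 to C6 and N7 to C9.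

With C6-N8 and N7-C9 broken, N8-N7 rises to a triple bond and the pair departs as dinitrogen. The remaining atoms make up the other product, a six-membered ring with N2 as its one nitrogen. In that ring C9-N2 rises to a double bond, C6-C1 rises to a double bond, and N2-C1 drops to a single bond.

Now the groups at and next to these atoms. C9 bears one hydrogen and is bonded to the ring carbon that carries the dimethylamide group, which is attached through its carbonyl carbon. C6 bears one hydrogen and is bonded to the ring carbon that carries the methyl group. C1 bears one hydrogen, and N2 bears none. The carbon with the dimethylamide group and the carbon with the methyl group are bonded to each other, each has one hydrogen of its own, and both are stereocentres in the reactant and in the ring product. The two bridgeheads thus have different neighbours, and the two breaking bonds stand in different surroundings as drawn.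

How far a bond has come means the share that it has made of its change in Wiberg bond order between the path's two ends; energies are electronic, at B3LYP-D3(BJ)/def2-SVP, in the gas phase, counted from the minimum at the reactant end of the path. This step's barrier is 7.6 kcal/mol and its reaction energy -33.6 kcal/mol. At the saddle point C6-N8 measures 1.85 Å (bond order 0.56) and N7-C9 measures 1.80 Å (bond order 0.58). On the mean the two breaking bonds have come 39% of their way at the saddle point; the 376 steps of its class computed alike show a median of 39%, eight of ten between 36% and 42%: this step lies inside that span. Halved at the median of their reaction energies, -35.3 kcal/mol, these steps show a median of 38% at the saddle points of the more downhill half and of 39% in the other half: within a point of each other: in this class the two halves do not part; this step is of the less downhill half. Over 167 classes computed alike the classes' saddle points lie at a median of 26% in the most downhill third of the classes, by their median reaction energies (-107.9 kcal/mol to -35.0 kcal/mol), of 39% in the middle third and of 51% in the third at the uphill end (-7.8 kcal/mol to +38.4 kcal/mol); this step's class, at -35.3 kcal/mol, stands in the first third; for related steps textbooks know this direction, the more downhill the earlier the saddle point, as the Hammond postulate. Within 3 points of the median of this step's class: there lie eight of ten or more of its steps, and so much a next step of the class has to allow for.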